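`[H]/[N:3]=[C:2](N)/C(=C(\N)C=C)[NH2:6]`

Five atoms make up the ring at the saddle point of this step: N3, C2, the carbon next to C2, N6 on that carbon, and H6 passing across the gap. Written out, the step is `[H]/[N:3]=[C:2](N)/C(=C(\N)C=C)[NH2:6]>>[H]/[N:6]=C(/C(=[NH2+])C=C)[C-:2](N)[NH2:3]`.

The starting material `[H]/[N:3]=[C:2](N)/C([NH2:6])=C(\N)C=C` carries an imine-type nitrogen, N3, double-bonded to C2, and C2 also bears an amino group. On the neighbouring carbon sits the amino nitrogen N6, which holds H6. That carbon is double-bonded to a further carbon that carries another amino group and a vinyl group. In the step, N6-H6 breaks and N3-H6 forms, so a hydrogen moves from one nitrogen to the other across two carbons. As drawn, C2-N3 drops to a single bond, as does the double bond between the N6-bearing and vinyl-bearing carbons, while the C-N bond on the vinyl-bearing carbon rises to a double bond, and the product `[H]/[N:6]=C(/C(=[NH2+])C=C)[C-:2](N)[NH2:3]` is written with a negative formal charge on C2 and a positive one on the nitrogen beside the vinyl-bearing carbon. N6 ends as an imine nitrogen.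

For somebody who wants to use such a result, the practical question is how high the climb to that five-membered ring is, and how much the answer depends on the level that is named with it. The saddle point and the minima on both sides were optimised at B3LYP-D3(BJ)/def2-SVP; the other levels are single points on those structures. A word on the convention: barriers are counted from the minimum at the reactant end of the path; unless something else is named they are given in electronic energy, in the gas phase, at B3LYP-D3(BJ)/def2-SVP.

What happens to the barrier when the dispersion term is taken away? What happens on going to the two levels with the other basis set?

Take the dispersion term to begin with: at B3LYP-D3(BJ)/def2-SVP, in electronic energy, the D3(BJ) dispersion term moves the barrier, counted from the minimum at the reactant end of the path, by 0.0 kcal/mol, which counts as about the same. Next comes the change of level, where, set against B3LYP-D3(BJ)/def2-SVP, M06-2X/def2-TZVP//B3LYP-D3(BJ)/def2-SVP raises the barrier, counted from the minimum at the reactant end of the path, by 2.7 kcal/mol, both in electronic energy in the gas phase. For the remaining level, set against B3LYP-D3(BJ)/def2-SVP, ωB97M-V/def2-TZVP//B3LYP-D3(BJ)/def2-SVP raises the barrier, counted from the minimum at the reactant end of the path, by 2.4 kcal/mol, both in electronic energy in the gas phase.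

Now the barriers themselves, in the same order of levels. According to the calculation, the barrier in electronic energy above the minimum at the reactant end of the path in the gas phase, always with the saddle point and the minima on both sides as optimised at B3LYP-D3(BJ)/def2-SVP, comes to 35.1 kcal/mol at B3LYP-D3(BJ)/def2-SVP, 35.1 kcal/mol at B3LYP/def2-SVP, 37.9 kcal/mol at M06-2X/def2-TZVP and 37.5 kcal/mol at ωB97M-V/def2-TZVP.

The other thing to ask is where the product lies against the starting material, given the separated formal charges in its drawing. At the geometry's own level the calculation gives a 31.5 kcal/mol reaction energy in electronic energy between the minima at the two ends of the path at B3LYP-D3(BJ)/def2-SVP in the gas phase. With the dispersion term left out it gives a 31.5 kcal/mol reaction energy in electronic energy between the minima at the two ends of the path at B3LYP/def2-SVP//B3LYP-D3(BJ)/def2-SVP in the gas phase. The next level yields a 33.7 kcal/mol reaction energy in electronic energy between the minima at the two ends of the path at M06-2X/def2-TZVP//B3LYP-D3(BJ)/def2-SVP in the gas phase. The final one yields a 34.3 kcal/mol reaction energy in electronic energy between the minima at the two ends of the path at ωB97M-V/def2-TZVP//B3LYP-D3(BJ)/def2-SVP in the gas phase.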